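Read off the drawing: the dipole is `C/[CH:2]=[N+:9](/C)[O-:7]`. C2 carries a methyl group and a hydrogen and is double-bonded to N9; N9 carries a second methyl group and the formal positive charge; O7 is bonded to N9 and carries the formal negative charge. The alkene is `CCC(=O)/[CH:6]=[CH:4]\C`. C4 carries a methyl group and a hydrogen, and C6 carries the propanoyl group and a hydrogen. The two ends of the dipole that take up new bonds are C2 and O7.

The alkene can meet those two ends in two ways. One way is `C/[CH:2]=[N+:9](/C)[O-:7].CCC(=O)/[CH:6]=[CH:4]\C>>CCC(=O)[C@@H:6]1[O:7][N:9](C)[C@H:2](C)[C@@H:4]1C`: C2-C4 forms and O7-C6 forms. In that product ring O7 is bonded to C6, C6 keeps the propanoyl group, and the two methyl-bearing carbons C2 and C4 are neighbours. The other way is `C/[CH:2]=[N+:9](/C)[O-:7].CCC(=O)/[CH:6]=[CH:4]\C>>CCC(=O)[C@H:6]1[C@H:2](C)[N:9](C)[O:7][C@H:4]1C`: C2-C6 forms and O7-C4 forms. Here C6 stands between C2 and C4, and O7 is bonded to the methyl-bearing C4. Either way two bonds form and a ring of five atoms closes, C4-C6 drops to a single bond, and C2-N9 drops to a single bond.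

Each way comes as an endo and an exo path, with the same bonds and a different product: the endo propanoyl-bearing carbon at oxygen path gives `CCC(=O)[C@@H:6]1[O:7][N:9](C)[C@@H:2](C)[C@@H:4]1C`, and the exo propanoyl-bearing carbon at carbon path gives `CCC(=O)[C@H:6]1[C@@H:4](C)[O:7][N:9](C)[C@H:2]1C`. The reference group for those names is propanoyl: endo has it on the side of the dipole's middle atom, exo away from it. All four transition states are s-cis at the carbonyl group on C6.

That makes four paths from one pair of molecules. How far have the forming bonds come at each transition state? How high is each barrier? Do the reaction energies run with the barriers?

Bond orders and charges come next: the bond orders are of Wiberg's kind, in the IAO basis and the charges are IAO charges, at B3LYP-D3(BJ)/def2-SVP. Along the reaction coordinate, the transition state is central in all four paths. Take C2-C4 and O7-C6 in the exo form: on average the two forming bonds stand at 42% of their change in bond order at the transition state of the exo propanoyl-bearing carbon at oxygen path. The alkene carbons there carry a charge of -0.12 e on C4 and a charge of -0.16 e on C6. Turn to C2-C6 and O7-C4 in the endo form: on average the two forming bonds stand at 43% of their change in bond order at the transition state of the endo propanoyl-bearing carbon at carbon path. The alkene carbons there carry a charge of -0.27 e on C6 and a charge of 0.01 e on C4. Back to C2-C4 and O7-C6, now in the endo form: on average the two forming bonds stand at 42% of their change in bond order at the transition state of the endo propanoyl-bearing carbon at oxygen path. Its alkene carbons carry a charge of -0.12 e on C4 and a charge of -0.16 e on C6. Then C2-C6 and O7-C4 in the exo form: on average the two forming bonds stand at 41% of their change in bond order at the transition state of the exo propanoyl-bearing carbon at carbon path. Its alkene carbons carry a charge of -0.27 e on C6 and a charge of 0.01 e on C4.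

Now the heights. Unless something else is named, barriers are counted from the separated molecules and given in electronic energy, in the gas phase, at ωB97M-V/def2-TZVP//B3LYP-D3(BJ)/def2-SVP. Across the four paths, in rising order of the barrier in electronic energy above the separated molecules at ωB97M-V/def2-TZVP//B3LYP-D3(BJ)/def2-SVP in the gas phase: the endo propanoyl-bearing carbon at carbon path, 10.3 kcal/mol, and the exo propanoyl-bearing carbon at carbon path, 10.8 kcal/mol, about the same; the endo propanoyl-bearing carbon at oxygen path, 12.1 kcal/mol; the exo propanoyl-bearing carbon at oxygen path, 13.5 kcal/mol. Look at the two paths that form C2-C6: the barrier in electronic energy above the separated molecules at ωB97M-V/def2-TZVP//B3LYP-D3(BJ)/def2-SVP in the gas phase of the endo propanoyl-bearing carbon at carbon path and that of the exo propanoyl-bearing carbon at carbon path lie 0.5 kcal/mol apart, which counts as about the same. On that pair, the endo propanoyl-bearing carbon at carbon path and the exo propanoyl-bearing carbon at carbon path lie too close to name a winner.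

What sets the transition states apart? How evenly do the two forming bonds move in each? In rising order of the synchronicity at the transition state: the endo propanoyl-bearing carbon at oxygen path, 0.73; the exo propanoyl-bearing carbon at oxygen path, 0.79, and the endo propanoyl-bearing carbon at carbon path, 0.81, and the exo propanoyl-bearing carbon at carbon path, 0.83, about the same. For the two paths that form O7-C6, which new bond has come further? At the transition state of the exo propanoyl-bearing carbon at oxygen path, O7-C6 is less advanced than C2-C4, and C2-C4 is further along than O7-C6 at the transition state of the endo propanoyl-bearing carbon at oxygen path.

Now the products. Across the four paths, in rising order of the reaction energy in electronic energy between the separate, relaxed molecules of the two sides at ωB97M-V/def2-TZVP//B3LYP-D3(BJ)/def2-SVP in the gas phase: the endo propanoyl-bearing carbon at carbon path, -33.1 kcal/mol; the exo propanoyl-bearing carbon at oxygen path, -31.6 kcal/mol; the endo propanoyl-bearing carbon at oxygen path, -30.3 kcal/mol, and the exo propanoyl-bearing carbon at carbon path, -30.1 kcal/mol, about the same. Does the reaction energy go along with the barrier here?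

Among the four paths, in two of the four pairs that differ in both, the lower barrier in electronic energy above the separated molecules at ωB97M-V/def2-TZVP//B3LYP-D3(BJ)/def2-SVP in the gas phase goes with the lower reaction energy between the separate, relaxed molecules of the two sides, in the other two with the higher: the two do not go one way together; in one further pair the barrier differs though the reaction energy does not.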